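Question: what does "the barrier" mean for this step, and which numbers can stand under that name for one and the same saddle point?

Answer: in `CC(=O)/[CH:1]=[N+:8](/C)[O-:6].COC[C:5](C)=[CH2:9]>>COC[C@:5]1(C)[C@H:1](C(C)=O)[N:8](C)[O:6][CH2:9]1`, C1 carries an acetyl group and a double bond to N8. N8 bears a positive formal charge, a methyl group and O6, which bears the negative charge. C5 carries a methyl group and a methoxymethyl group, and its double bond runs to the methylene end C9. C1-C5 forms and O6-C9 forms, so a ring of five atoms closes: C1, C5, C9, O6 and N8. C1-N8 drops to a single bond, and C5-C9 drops to a single bond. As drawn, from left to right, this step is a 1,3-dipolar cycloaddition of a nitrone to an alkene. The transition state is endo, with methyl as the reference group on the alkene, and s-trans at the carbonyl group on C1.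

Two questions are open. How high does this saddle point stand over the two separated molecules, and how far does that figure move from one kind of energy to the next?

Unless something else is named, an energy here is an electronic energy at ωB97M-V/def2-TZVP on geometries from B3LYP-D3(BJ)/def2-SVP in the gas phase and a barrier is counted from the separated molecules. On that footing the calculation gives a barrier of 14.7 kcal/mol at ωB97M-V/def2-TZVP//B3LYP-D3(BJ)/def2-SVP in the gas phase, in electronic energy, above the separated molecules. With zero-point energy counted in, the saddle point carries a barrier of 16.5 kcal/mol at ωB97M-V/def2-TZVP//B3LYP-D3(BJ)/def2-SVP in the gas phase, in electronic energy with zero-point energy, above the separated molecules. Enthalpy is the next kind, and it comes to a barrier of 15.6 kcal/mol at ωB97M-V/def2-TZVP//B3LYP-D3(BJ)/def2-SVP in the gas phase, in enthalpy, above the separated molecules. Going from electronic energy to enthalpy at B3LYP-D3(BJ)/def2-SVP in the gas phase moves the barrier, counted from the separated molecules, by 0.9 kcal/mol: the two values count as about the same. Free energy is the step beyond that, taken here with harmonic modes, and the computed value is a barrier of 31.1 kcal/mol at ωB97M-V/def2-TZVP//B3LYP-D3(BJ)/def2-SVP in the gas phase, in free energy (harmonic, 1 atm), above the separated molecules. Going from electronic energy to free energy (harmonic, 1 atm) at B3LYP-D3(BJ)/def2-SVP in the gas phase raises the barrier, counted from the separated molecules, by 16.4 kcal/mol. The treatment of the low modes is the next setting, and with it the calculation has a barrier of 31.1 kcal/mol at ωB97M-V/def2-TZVP//B3LYP-D3(BJ)/def2-SVP in the gas phase, in free energy (low modes after Grimme, 1 atm), above the separated molecules.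

A standard state names the reference condition at which every species is taken to stand when a free energy is quoted, and for dissolved molecules that condition is a fixed molar concentration instead of a fixed gas pressure. With that reference, the treatment of the low modes gives a barrier of 29.2 kcal/mol at ωB97M-V/def2-TZVP//B3LYP-D3(BJ)/def2-SVP in the gas phase, in free energy (low modes after Grimme, 1 M), above the separated molecules. The harmonic treatment gives a barrier of 29.2 kcal/mol at ωB97M-V/def2-TZVP//B3LYP-D3(BJ)/def2-SVP in the gas phase, in free energy (harmonic, 1 M), above the separated molecules.

Where does the step lead? The step has a -24.7 kcal/mol reaction energy at ωB97M-V/def2-TZVP//B3LYP-D3(BJ)/def2-SVP in the gas phase, in electronic energy, between the minima at the two ends of the path. The geometry method gives a -16.8 kcal/mol reaction energy at B3LYP-D3(BJ)/def2-SVP in the gas phase, in electronic energy, between the minima at the two ends of the path.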